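`[CH:8]#[N+:6][O-:5].c1coc([CH:4]=[O:3])n1>>c1coc([C@H:4]2[O:5][N:6]=[CH:8][O:3]2)n1`

`C=C[C:8]#[N+:6][O-:5].c1coc([CH:4]=[O:3])n1>>C=C[C:8]1=[N:6][O:5][C@@H:4](c2ncco2)[O:3]1`

The two reactions drawn here belong to one class: read from left to right, each is a 1,3-dipolar cycloaddition of a nitrile oxide to a carbonyl group.

The single change between the two structures is the group on C8 of the nitrile oxide: a hydrogen atom in the hydrogen member, a vinyl group in the vinyl member. This group sits directly on an atom that gains a bond, and the vinyl group is joined to C8 through one of its two carbons. In each nitrile oxide, C8 is triply bonded to N6, which bears a formal positive charge, and N6 is singly bonded to O5, which bears a formal negative charge. The partner is the same aldehyde in both members: its carbon C4 is double-bonded to O3 and attached to an oxazole ring at the ring carbon between the ring oxygen and the ring nitrogen. In both members, C8-O3 forms and O5-C4 forms; C8-N6 drops to a double bond, and O3-C4 drops to a single bond. No bond breaks as drawn. Each product is a neutral five-membered ring made up of C4, O5, N6, C8 and O3. In that ring, C4 carries its hydrogen and the intact oxazole ring, while C8 carries the hydrogen atom in the hydrogen member and the vinyl group in the vinyl member.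

All barriers here are electronic energies from one level, B3LYP-D3(BJ)/def2-SVP; no lower barrier is named where the two lie within 1.0 kcal/mol; each structure is the one optimised in the gas phase, with the solvent model added by a single-point calculation; a barrier means, for both members, the height above the separated molecules. The hydrogen member's barrier stands at 12.4 kcal/mol and the vinyl member's at 7.8 kcal/mol in the gas phase; the gap is 4.6 kcal/mol, and the lower barrier is the vinyl member's. The barriers in a conductor-like polarizable continuum model of toluene are 13.6 kcal/mol for the hydrogen member and 9.2 kcal/mol for the vinyl member: the vinyl member has the lower barrier, by 4.4 kcal/mol. The hydrogen member's barrier moves by +1.2 kcal/mol from the gas phase to the conductor-like model of toluene, the vinyl member's by +1.4 kcal/mol: the gap (the vinyl member's barrier less the hydrogen member's) goes from -4.6 kcal/mol to -4.4 kcal/mol and so moves by 0.2 kcal/mol. Over 38 counted pairs, made of 39 reactions of this class, the same change of medium moves a barrier by 1.4 kcal/mol in the median and a pair's gap by 0.2 kcal/mol, sizes without sign; eight of ten gaps move by 0.3 kcal/mol or less; among the 33 pairs with a called gap in the gas phase the order is the same in the conductor-like model of toluene for 32, the other way round for none and too close to call for 1; this pair is one of those counted. Where a further pair of the class comes in, the gap in the gas phase stands for the gap in the conductor-like model of toluene, give or take 0.3 kcal/mol in eight cases of ten; the barriers themselves move at least twice as far: 1.4 kcal/mol in the median against 0.2 kcal/mol; these numbers leave aside how near the continuum model comes to the truth. With 0.2 kcal/mol, the move of this pair's gap lies within the allowance of 0.3 kcal/mol; the vinyl member has the lower barrier in the gas phase and in the conductor-like model of toluene alike: the order holds.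

How often such an estimate holds was counted on some computed cases of the class; for further cases it may hold less often.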